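`[Rh+2:1]<-1<-2<-3<-4(<-[n:5]5c6c(C(CCC6)=O)ccc5-c5[cH:6]cc(OC)cc5)([O:4]C(=[O:3])C(C)(C)C)<-[cH-]5[cH]1[cH]4[cH]3[cH]25`

I start with what holds still. Rh1 keeps its carbon ring, N5 and O4 on both sides of the step, and the methoxy group, the ketone ring and the tert-butyl group ride along untouched. Here is the step: `[Rh+2:1]<-1<-2<-3<-4(<-[n:5]5c6c(C(CCC6)=O)ccc5-c5[cH:6]cc(OC)cc5)([O:4]C(=[O:3])C(C)(C)C)<-[cH-]5[cH]1[cH]4[cH]3[cH]25>>[Rh+2:1]<-1<-2<-3<-4<-5([c:6]6c(ccc(c6)OC)-c6[n:5]1c1CCCC(c1cc6)=O)(<-[cH]1[cH]2[cH]5[cH-]4[cH]31)<-[O:4]=C(C(C)(C)C)[OH:3]`

The neural network potential OrbMol v2 supplied both energies and geometries. In the starting complex Rh1 carries cyclopentadienyl and pivalate. N5 belongs to a pyridine ring fused to the ketone ring, and that pyridine ring carries an aryl ring with a methoxy group. C6 is the aryl carbon beside the link between these rings, and it holds H6. The drawing shows a metalation of an aromatic carbon by rhodium, with the proton passed to a bound carboxylate. By the drawing, Rh1-C6 and H6-O3 form, and C6-H6 breaks. The new metal-carbon bond closes a ring through Rh1, N5 and C6. At the start O3 is the carbonyl oxygen of the carboxylate; at the end it bears H6, and O4 is the carbonyl oxygen on Rh1.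

Is C6 already on the metal at the start? It is not drawn, but at the start C6 is in contact with Rh1. How does the metal reach it? Rh1-C6 runs from 2.50 Å in the reactant form to 2.20 Å at the saddle and to 2.02 Å in the product form. Where is H6 on its way? C6-H6 is 1.09 Å in the reactant form and 1.27 Å in the transition state. At the transition state H6-O3 is 1.41 Å, in the product form 0.98 Å. Does H6 travel in a line from C6 to O3? The angle C6-H6-O3 measures 163° at the transition state. What do the atoms on the metal do meanwhile? At the saddle point Rh1-N5 stands at 2.10 Å; it is 2.09 Å in the reactant form and 2.09 Å in the product form. Rh1-O4 is 2.02 Å in the reactant form, 2.06 Å at the saddle point and 2.13 Å in the product form. How does the new ring sit at Rh1? The angle N5-Rh1-C6 runs from 78° in the transition structure to 79° in the product form. And how does the carboxylate lie against C6? At the transition state the angle O4-Rh1-C6 comes to 102°.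

Now I turn to the energies. OrbMol v2 imitates ωB97M-V/def2-TZVPD; a small network taught at this level on similar steps corrected its electronic energies. Zero-point energy is left out of the electronic energies, and a hydrogen moves in this step. Values are gas-phase electronic energy, measured from the starting minimum. I read a 3.9 kcal/mol barrier for this step. The barrier rests on a single starting conformer. Counted from the start, the final form is 16.8 kcal/mol lower. What exactly is the start? The start is the form with one carboxylate arm free, and the cost of getting there from the chelate is left out. And what about the charge? The system holds one positive charge overall, and no counterion was included.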